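Consider first the isobutyl member, `C[C:5]([CH3:3])=[C:8]([CH:9]=[O:2])CC(C)C`. Its aldehyde carbon C9 carries the oxygen O2 and is bonded to C8. C8 is double-bonded to C5, and C5 carries two methyl groups, one of which is C3. The group that varies stands on C8, in the middle of the chain that runs from C3 through C5, C8 and C9 to O2. Neither the carbon that loses the hydrogen nor the oxygen that receives it bears this group.

The isobutyl member, drawn as a reaction, is `CC(C)C/[C:8](=[C:5](\C)[CH3:3])[CH:9]=[O:2]>>CC(C)C/[C:8]([C:5](C)=[CH2:3])=[CH:9]/[OH:2]`. In each member H3-O2 forms and H3-C3 breaks. As drawn, C3-C5 rises to a double bond, C5-C8 drops to a single bond, C8-C9 rises to a double bond and C9-O2 drops to a single bond.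

The three other partners are `CC(=O)O[C:8]([CH:9]=[O:2])=[C:5](C)[CH3:3]`, the acetoxy member; `C[C:5]([CH3:3])=[C:8]([CH:9]=[O:2])c1cccc(C(F)(F)F)c1`, the 3-(trifluoromethyl)phenyl member; and `C[C:5]([CH3:3])=[C:8]([CH:9]=[O:2])c1ncco1`, the oxazol-2-yl member. They fall into groups by the atom that joins them to C8. The acetoxy group is attached through an oxygen that leads on to a carbonyl group. The isobutyl group is attached through a saturated carbon. The two ring groups are attached through a ring carbon, which in the oxazol-2-yl member stands between the ring nitrogen and the ring oxygen.

From these structures a ranking of the barriers can be attempted. The forecaster reasoned that C3 would give up H3 essentially as a proton. It reasoned that negative character would gather over C3, C5, C8 and C9. The forecaster judged that the group on C8 would matter by taking up that charge or by disturbing the geometry the shift requires. The oxazol-2-yl ring should take up the charge best and should disturb little, so it should have the lowest barrier. The 3-(trifluoromethyl)phenyl ring should withdraw less strongly and should come next. The acetoxy group should withdraw through the bonds while its oxygen lone pair should push electron density back into C8, so it should stand third. The isobutyl chain should give no such help, so it should have the highest barrier.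

The barriers themselves can now be set against this ranking. Barriers are counted from the reactant at its lowest located minimum; unless something else is named they are given in electronic energy, in the gas phase, at ωB97M-V/def2-TZVP//B3LYP-D3(BJ)/def2-SVP. The blind forecast that the barriers would rise in the order the oxazol-2-yl member, the 3-(trifluoromethyl)phenyl member, the acetoxy member and the isobutyl member does not hold: in rising order of the barrier in electronic energy above the reactant at its lowest located minimum at ωB97M-V/def2-TZVP//B3LYP-D3(BJ)/def2-SVP in the gas phase: the oxazol-2-yl member, 26.4 kcal/mol; the 3-(trifluoromethyl)phenyl member, 28.6 kcal/mol, and the isobutyl member, 29.5 kcal/mol, about the same; the acetoxy member, 32.3 kcal/mol. Across the four partners, the calculation finds a range of 5.9 kcal/mol between the lowest and the highest value of the barrier in electronic energy above the reactant at its lowest located minimum at ωB97M-V/def2-TZVP//B3LYP-D3(BJ)/def2-SVP in the gas phase in the series.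

The saddle points come next. By bond order is meant the Wiberg bond order in the IAO basis, at B3LYP-D3(BJ)/def2-SVP. The transition state is central in all four members. For the oxazol-2-yl member the optimised structure has H3-O2 at 1.26 Å and H3-C3 at 1.38 Å at the transition state of the oxazol-2-yl member. There, H3-O2 has made 50% of its change in bond order, and H3-C3 has made 55% of its change in bond order. At the transition state of the oxazol-2-yl member, H3-C3 and H3-O2 are about equally far along. The remaining three saddle points have H3-O2 at 1.25 Å and H3-C3 at 1.39 Å at the transition state of the 3-(trifluoromethyl)phenyl member, H3-O2 at 1.25 Å and H3-C3 at 1.39 Å at the transition state of the isobutyl member and H3-O2 at 1.24 Å and H3-C3 at 1.41 Å at the transition state of the acetoxy member. For the acetoxy group on C8, H3-O2 has made 52% of its change in bond order, and H3-C3 has made 57% of its change in bond order. At the transition state of the acetoxy member, H3-C3 and H3-O2 are about equally far along.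

One further quantity remains to be compared across the four partners, the energy of the product against that of the reactant. In rising order of the reaction energy in electronic energy between the separate, relaxed molecules of the two sides at ωB97M-V/def2-TZVP//B3LYP-D3(BJ)/def2-SVP in the gas phase: the oxazol-2-yl member, 5.1 kcal/mol; the 3-(trifluoromethyl)phenyl member, 6.7 kcal/mol, and the isobutyl member, 7.5 kcal/mol, about the same; the acetoxy member, 12.6 kcal/mol. Does the reaction energy go along with the barrier here? Among the four members, in every pair that differs in both, the lower barrier in electronic energy above the reactant at its lowest located minimum at ωB97M-V/def2-TZVP//B3LYP-D3(BJ)/def2-SVP in the gas phase goes with the lower reaction energy between the separate, relaxed molecules of the two sides.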